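Looking at `C/[N:3]=[C:7](\O)[CH:5](C)[C:2](C)=O` and `C/[CH:5]=[C:7](/O)[N:3](C)[C:2](C)=O`, the forecaster thought at once of an acetyl group walking from carbon to nitrogen. As drawn, the acetyl carbon C2 hangs on C5 in the reactant and on N3 in the product. In between lies C7, which carries the hydroxyl group. The N3-C2 bond forms and the C2-C5 bond breaks. N3-C7 drops to a single bond, and C7-C5 rises to a double bond. The reacting atoms N3, C7, C5 and C2 close a ring of four atoms at the transition state. With labels the whole step is `C/[N:3]=[C:7](\O)[CH:5](C)[C:2](C)=O>>C[N:3]([C:2](C)=O)/[C:7](O)=[CH:5]\C`.

Now the forecast, retold for my own later use. The forecaster pictured C2 bound partly to C5 and partly to N3 at the top of the path. It reasoned that the lone pair on nitrogen would attack the ketone carbon readily enough. The forecaster thought that the hydroxyl group on C7 would push electron density toward C5, so that C5 could let the acetyl group go. It also expected the carbonyl oxygen on C2 to steady the migrating carbon as that carbon turned tetrahedral. Against all this, the forecaster argued that a ring this small would be costly. It reasoned that the lone pair would point badly for attack on the carbonyl group, and that cutting a carbon-carbon bond would cost something too. Weighing the two sides, the forecaster judged that the shift should be demanding but not extreme, and its guess for the barrier was set accordingly.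

On geometry, the forecaster assumed that the two partial bonds to C2 would be alike in strength. It therefore expected a roughly symmetric saddle point, and it guessed that the forming bond would be only slightly the shorter of the two. The forecaster thought the product would be the more stable side, so the saddle point should not come late. Its committed guess on position was a central transition state.

Over to the calculation, geometry before energy. One saddle point links the two minima: the path runs in one stage, and the saddle point carries a single imaginary frequency of 422i cm-1. The forming bond starts the list. The optimised saddle point has N3-C2 measuring 1.57 Å at the transition state, to set against N3-C2 measuring 1.39 Å at the product end of the path. The blind forecast of 1.95 Å for N3-C2 at the transition state was 0.38 Å too long. The breaking bond starts as C2-C5 measuring 1.54 Å at the reactant end of the path, and at the top of the path the calculation finds C2-C5 measuring 1.99 Å at the transition state. As for this second length, the forecast of 2.00 Å for C2-C5 was 0.01 Å too long, which counts as a hit.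

How far has each bond come? A note on terms for what follows: by bond order is meant the Wiberg bond order in the IAO basis, by charge the IAO charge, at B3LYP-D3(BJ)/def2-SVP. The computed values are N3-C2 with a bond order of 0.74 at the transition state and C2-C5 with a bond order of 0.49. The two partial bonds are thus less alike in strength than the forecaster guessed, with N3-C2 the stronger. The two bonds that only change order stand as C7-C5 with a bond order of 1.15 and N3-C7 with a bond order of 1.48. Counted as progress, N3-C2 has covered 64% of the way to its product bond order, while C2-C5 has covered 49% of the way to its product bond order. In the averaged count, the two forming and breaking bonds have made 56% of their change in bond order on average. Where that places the saddle point on the path: the blind forecast that the transition state would be central holds: the transition state is central.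

What does the motion across the top look like? In the calculation, of the stretching of the two forming and breaking bonds in the imaginary mode, C2-C5 makes up 90%.

The charges are worth a line as well. N3 goes from -0.35 e on N3 at the reactant end of the path to -0.16 e on N3 at the transition state. C5 goes from -0.16 e on C5 at the reactant end of the path to -0.28 e on C5 at the transition state. C2 goes from 0.40 e on C2 at the reactant end of the path to 0.39 e on C2 at the transition state.

Last the energies, and the convention for them: what follows is electronic energy at ωB97M-V/def2-TZVP on geometries from B3LYP-D3(BJ)/def2-SVP in the gas phase wherever nothing else is named, with each barrier counted from the minimum at the reactant end of the path. Between the two ends the calculation gives a reaction energy in electronic energy between the minima at the two ends of the path at ωB97M-V/def2-TZVP//B3LYP-D3(BJ)/def2-SVP in the gas phase that comes to -1.5 kcal/mol. For the height of the path I note three levels on the same structures. The geometry level yields a barrier in electronic energy above the minimum at the reactant end of the path at B3LYP-D3(BJ)/def2-SVP in the gas phase that comes to 41.2 kcal/mol. A second functional returns a barrier in electronic energy above the minimum at the reactant end of the path at M06-2X/def2-TZVP//B3LYP-D3(BJ)/def2-SVP in the gas phase that comes to 43.7 kcal/mol. The value to keep is a barrier in electronic energy above the minimum at the reactant end of the path at ωB97M-V/def2-TZVP//B3LYP-D3(BJ)/def2-SVP in the gas phase that comes to 43.8 kcal/mol. The blind forecast of 32.0 kcal/mol for the barrier in electronic energy above the minimum at the reactant end of the path at ωB97M-V/def2-TZVP//B3LYP-D3(BJ)/def2-SVP in the gas phase was 11.8 kcal/mol too low.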